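`[CH:3]#[N+:8][O-:9].FC(F)[C:6](C(F)(F)F)=[O:2]`

Notes to self on this step, drawing first. On one side stands a chain of three atoms: C3 carries one hydrogen and is triply bonded to N8, N8 carries the formal plus charge, and O9 at the end of the chain carries the formal minus charge. On the other side is a carbonyl group: C6 is doubly bonded to O2, and its two further substituents are a difluoromethyl group and a trifluoromethyl group. The fluorines therefore sit on the carbons right next to C6, while the only substituent on C3 is its hydrogen. The whole step as drawn: `[CH:3]#[N+:8][O-:9].FC(F)[C:6](C(F)(F)F)=[O:2]>>FC(F)[C@:6]1(C(F)(F)F)[O:9][N:8]=[CH:3][O:2]1`.

As drawn, from left to right, this step is a 1,3-dipolar cycloaddition of a nitrile oxide to a carbonyl group.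

Reading the two sides against each other, C3-O2 and O9-C6 are the two bonds that form. The new ring has five atoms: C3, N8, O9, C6 and O2. O2-C6 drops to a single bond. C3-N8 is drawn triple on the left and double on the right. In the product C6 holds two oxygens, O2 and O9, plus the two fluorinated groups, and C3 keeps its hydrogen and sits between O2 and N8. The drawing leaves open what this costs and where along the way the saddle point sits.

Conventions for everything below: the level is B3LYP-D3(BJ)/def2-SVP in the gas phase and the energies are given in electronic energy, unless something else is named; a barrier is counted from the complex of the two partners. Also, by bond order is meant the Wiberg bond order in the IAO basis.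

Where on the path does the transition state lie? The transition state lies at 42% of the stretch of the path in which the bonds change. And how far have the bond changes come there? Judged by how far the bond changes have come at the transition state, 30% on average (under 40% early, over 60% late), the transition state is early; the per cent of the stretch says where it lies on the way, which is another measure. How high is the climb? The calculation gives a barrier of 14.7 kcal/mol in electronic energy above the complex of the two partners at B3LYP-D3(BJ)/def2-SVP in the gas phase. Beside it stands a barrier of 15.1 kcal/mol in electronic energy above the complex of the two partners at ωB97M-V/def2-TZVP//B3LYP-D3(BJ)/def2-SVP in the gas phase. The path runs in one stage.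

Now look at C3 and O2, and at O9 and C6. At 48% of the stretch of the path in which the bonds change the electronic energy at B3LYP-D3(BJ)/def2-SVP in the gas phase is 14.1 kcal/mol above the complex of the two partners, with C3-O2 at 1.90 Å (bond order 0.40), O9-C6 at 2.01 Å (0.39). Keep watching the same two pairs of atoms, C3 with O2 and O9 with C6. At 98% of that stretch the energy is -23.0 kcal/mol, with C3-O2 at 1.39 Å (bond order 1.00), O9-C6 at 1.53 Å (0.88). The point at 98% of that stretch is not the path's end: its energy stands 6.2 kcal/mol above the minimum at the product end of the path. The path has a reaction energy in electronic energy between the minima at the two ends of the path at B3LYP-D3(BJ)/def2-SVP in the gas phase that comes to -29.2 kcal/mol. With the geometries unchanged, a better level, ωB97M-V/def2-TZVP, gives this step a reaction energy of -36.9 kcal/mol.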